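`F[C:7]1=[CH:3][CH2:10][CH:4]=[CH:6][CH2:9]1`

I begin with what the forecaster thought on seeing the ring: H9 on C9 and H10 on C10 would leave together, with no intermediate on the way.

As drawn, from left to right, this step is a loss of dihydrogen from a cyclohexa-1,4-diene to an arene.

I read the drawing next, and I commit to it. The step as labelled is `F[C:7]1=[CH:3][CH2:10][CH:4]=[CH:6][CH2:9]1>>F[c:7]1[cH:3][cH:10][cH:4][cH:6][cH:9]1.[H][H]`. The ring has six atoms. C9 and C10 are its two saturated carbons, and they stand opposite each other. C7 carries the fluorine and is double-bonded to C3. C4 is double-bonded to C6. Two bonds must break, C9-H9 and H10-C10. One bond forms, H10-H9.

Now the forecast, one step at a time. The forecaster reasoned that these three bonds would change in one cyclic array with the two ring double bonds. The forecaster judged that the fluorine on C7 would be a small perturbation, and it reasoned that the parent ring could serve as the guide. The forecaster argued that both carbon-hydrogen bonds would have to stretch substantially before the hydrogen-hydrogen bond gained much strength. That stretching should be what the barrier pays for. The forecaster expected the whole step to be close to thermoneutral. The forecaster concluded that the transition state would therefore be central. The breaking bond C9-H9 would be stretched well past its normal length, and the forming bond H10-H9 would already be compact. The forecaster guessed a figure for the barrier and for each of those two lengths.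

I turn to the computed structures. I begin with the bonds that must break, and the calculation has a C9-H9 distance of 1.11 Å at the reactant end of the path and an H10-C10 distance of 1.11 Å.

Then I go to the saddle point, where the mode along the path has a single imaginary frequency of 1505i cm-1. The new bond comes in with an H10-H9 distance of 1.04 Å at the transition state. The forecast of 1.05 Å for H10-H9 came out 0.01 Å too long, which counts as a hit. The hydrogen molecule that leaves has an H10-H9 distance of 0.76 Å at the product end of the path.

Now the bond to H9. The optimised structure has a C9-H9 distance of 1.50 Å at the transition state. The forecast of 1.48 Å for C9-H9 came out 0.02 Å too short, which counts as a hit. H10-C10 at the transition state, 1.50 Å, and C9-H9, 1.50 Å, are about the same.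

What moves in the imaginary mode? Of the stretching of the three forming and breaking bonds in the imaginary mode, H10-H9 makes up 49%. Of the stretching of the three forming and breaking bonds in the imaginary mode, H10-C10 makes up 25%. Of the stretching of the three forming and breaking bonds in the imaginary mode, C9-H9 makes up 26%.

How far has each bond come? I fix the terms. By bond order is meant the Wiberg bond order in the IAO basis, by charge the IAO charge, at B3LYP-D3(BJ)/def2-SVP. For the three bonds at the centre of the change I read an H10-H9 bond order of 0.42 at the transition state, an H10-C10 bond order of 0.47 and a C9-H9 bond order of 0.46. Around the ring I read a C10-C3 bond order of 1.19, a C10-C4 bond order of 1.19 and a C7-C9 bond order of 1.16. The remaining ring bonds have a C9-C6 bond order of 1.18, a C3-C7 bond order of 1.64 and a C6-C4 bond order of 1.71.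

I put those on a scale. H10-H9 stands at 42% of its change in bond order. H10-C10 stands at 50% of its change in bond order, and C9-H9 stands at 50% of its change in bond order. On average the three forming and breaking bonds stand at 47% of their change in bond order. The blind forecast that the transition state would be central holds: the transition state is central. C9-H9 and H10-C10 are about equally far along at the transition state. The path runs in one stage, and along the path C9-H9 and H10-C10 change together.

The two hydrogens carry charge as well. The calculation assigns a charge of 0.14 e on H10 at the reactant end of the path and a charge of 0.03 e on H10 at the transition state. The other hydrogen has a charge of 0.14 e on H9 at the reactant end of the path and a charge of 0.04 e on H9 at the transition state.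

Last comes the height of the climb. The level is PBE0-D3(BJ)/def2-SVP//B3LYP-D3(BJ)/def2-SVP in the gas phase and the energies are given in electronic energy, unless something else is named; a barrier is counted from the minimum at the reactant end of the path. I try two continuum media before I commit to a height. Going from the gas phase to the SMD (solvation model based on density) continuum model of acetonitrile at B3LYP-D3(BJ)/def2-SVP, in electronic energy, moves the barrier, counted from the reactant at its lowest located minimum, by 0.2 kcal/mol, which counts as about the same. Going from the gas phase to the SMD (solvation model based on density) continuum model of toluene at B3LYP-D3(BJ)/def2-SVP, in electronic energy, moves the barrier, counted from the reactant at its lowest located minimum, by 0.3 kcal/mol, which counts as about the same. Then I compare methods. The barrier in electronic energy above the minimum at the reactant end of the path in the gas phase, always with the saddle point and the minima on both sides as optimised at B3LYP-D3(BJ)/def2-SVP, comes to 50.2 kcal/mol at B3LYP-D3(BJ)/def2-SVP, 53.0 kcal/mol at B3LYP-D3(BJ)/6-31G(d), 54.8 kcal/mol at ωB97X-D/def2-SVP, 55.3 kcal/mol at ωB97X-D/def2-TZVP and 50.2 kcal/mol at PBE0-D3(BJ)/def2-SVP. The blind forecast of 43.0 kcal/mol for the barrier in electronic energy above the minimum at the reactant end of the path at PBE0-D3(BJ)/def2-SVP//B3LYP-D3(BJ)/def2-SVP in the gas phase came out 7.2 kcal/mol too low.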